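`COC(OC)[C:2](=[CH2:7])[CH-:5][N+:3]#[C:8]C>>COC(OC)[C:2]1=[CH:5][N:3]=[C:8](C)[CH2:7]1`

`C[C:8]#[N+:3][CH-:5][C:2](Oc1ccccc1)=[CH2:7]>>C[C:8]1=[N:3][CH:5]=[C:2](Oc2ccccc2)[CH2:7]1`

Read from left to right, both reactions drawn here are of one class: each is a 1,5-electrocyclisation of a C-vinyl nitrile ylide.

The single change between the two structures is the group on C2: a dimethoxymethyl group in the dimethoxymethyl member, a phenoxy group in the phenoxy member. The dimethoxymethyl group is bonded to C2 through its central carbon, which carries two methoxy groups; the phenoxy group is bonded to C2 through its oxygen, which carries a benzene ring. Each reactant is an open chain: a methyl group stands on C8, C8 is triply bonded to N3, N3 is bonded to C5, C5 to C2, and C2 is doubly bonded to the methylene carbon C7. The drawing places a positive formal charge on N3 and a negative one on C5. In both reactions one new bond forms, C8-C7, and it closes the chain into a ring; no bond breaks as drawn. C5-C2 rises to a double bond, C2-C7 drops to a single bond, and C8-N3 is drawn double in the products. C2 neither forms nor breaks a bond and stands next to C7, one end of the new bond. Each product is a neutral five-membered ring of C2, C5, N3, C8 and C7.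

Both members' barriers are counted from the reactant at its lowest located minimum; one set of geometries, from B3LYP-D3(BJ)/def2-SVP, serves both kinds of energy, and the harmonic frequencies come from there too; all barriers here come from one level, B3LYP-D3(BJ)/def2-SVP, in the gas phase; at 1.0 kcal/mol or less a gap counts as too close to call; the free energies are for 298.15 K, each molecule taken as an ideal gas at 1 atm.

For the dimethoxymethyl member the barrier in electronic energy is 13.1 kcal/mol, for the phenoxy member it is 13.6 kcal/mol; the gap, 0.5 kcal/mol, is too close to call.

The dimethoxymethyl member's barrier stands at 13.9 kcal/mol and the phenoxy member's at 15.0 kcal/mol in free energy: the two lie 1.1 kcal/mol apart, and the dimethoxymethyl member has the lower barrier.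

With the change of the kind of energy the dimethoxymethyl member's barrier moves by +0.8 kcal/mol and the phenoxy member's by +1.4 kcal/mol: the gap (the phenoxy member's barrier less the dimethoxymethyl member's) goes from +0.5 kcal/mol to +1.1 kcal/mol and so moves by 0.6 kcal/mol.

With 121 pairs of 108 reactions of this class counted, a single barrier moves by a median of 0.8 kcal/mol, the gap of a pair by a median of 0.4 kcal/mol, signs left aside; eight of ten gaps stay within 1.1 kcal/mol; the order that is called in electronic energy, in 58 pairs, stands in free energy in 43, is turned round in 1 and is too close to call in 14; the class's count takes in this pair too.

For a further pair of this class, carry the gap over from electronic energy to free energy unchanged and allow 1.1 kcal/mol, which covers eight cases of ten; a single barrier is another matter: its median move, 0.8 kcal/mol, is at least twice the gap's, 0.4 kcal/mol; the 1.1 kcal/mol comes from the spread of the gaps' moves and says nothing of the error of the harmonic treatment.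

Here the gap moves by 0.6 kcal/mol, which is within the allowance of 1.1 kcal/mol; the order of the two is too close to call in electronic energy and called in free energy, with the dimethoxymethyl member the lower.

How often such an estimate holds was counted on some computed cases of the class; for further cases it may hold less often.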